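How does the step `CC(=O)c1ccc([C:3]#[N+:4][N-:1][CH:5]=[CH2:9])cc1>>CC(=O)c1ccc([C:3]2=[N:4][N:1]=[CH:5][CH2:9]2)cc1` run, and how high is its barrier?

One bond has to form: C3-C9, between C3, which carries the benzene ring with its acetyl group, and C9, the methylene end of the vinyl group. N1-C5 rises to a double bond, and C5-C9 drops to a single bond. C3-N4 is drawn triple on the left and double on the right, while N1-N4 is drawn single on both sides. The ring of the product, as drawn, has five members: C3, N4, N1, C5 and C9. As drawn, from left to right, this step is a 1,5-electrocyclisation of an N-vinyl nitrile imine. C5 and C9 carry hydrogen alone, and the acetyl group stands para on the benzene ring, away from the atoms that react.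

How long is C3-C9 at the transition state, and how far has each bond moved there? Does either closing atom change its charge on the way? Where between reactant and product does the transition state lie?

For what comes next, the charges are IAO charges and the bond orders are of Wiberg's kind, in the IAO basis, at B3LYP-D3(BJ)/def2-SVP. The optimised saddle point has C3-C9 measuring 2.39 Å at the transition state, against C3-C9 measuring 1.51 Å at the product end of the path. The forming bond shows a C3-C9 bond order of 0.33 at the transition state, and C3-C9 has made 28% of its change in bond order. Along the vinyl end, the same structure carries an N1-C5 bond order of 1.35 beside a C5-C9 bond order of 1.56. At the other end of the chain it carries a C3-N4 bond order of 1.98 and an N1-N4 bond order of 1.35.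

Now the charges on the closing atoms. The calculation pairs C3 with a charge of 0.06 e at the reactant end of the path with C3 with a charge of 0.06 e at the transition state. At the methylene end it pairs C9 with a charge of -0.36 e at the reactant end of the path with C9 with a charge of -0.37 e at the transition state.

As for the position of the saddle point, this is an early transition state, and the path runs in one stage.

How high is the climb, and where does the step end? For the energies, what follows is electronic energy at ωB97M-V/def2-TZVP on geometries from B3LYP-D3(BJ)/def2-SVP in the gas phase wherever nothing else is named, with each barrier counted from the minimum at the reactant end of the path. The climb comes out as a 13.9 kcal/mol barrier in electronic energy above the minimum at the reactant end of the path at ωB97M-V/def2-TZVP//B3LYP-D3(BJ)/def2-SVP in the gas phase. The step closes with a -50.1 kcal/mol reaction energy in electronic energy between the minima at the two ends of the path at ωB97M-V/def2-TZVP//B3LYP-D3(BJ)/def2-SVP in the gas phase.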